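A: How far does the barrier of this step depend on the level of theory?

B: Begin with the bonds that have to change in `CC[C@@H:7]1[C:8](=O)[C:9](OC)=[C:2]1OC>>CC/[CH:7]=[C:2](\OC)[C:9](OC)=[C:8]=O`. C8-C7 breaks. C8-C9 rises to a double bond. C2-C7 rises to a double bond. C9-C2 drops to a single bond. The reactant is a ring of four carbons, with the ethyl group on C7, a methoxy group on each of C9 and C2, and the carbonyl oxygen on C8. In the product that ring is gone, and C8 ends an open chain, double-bonded both to C9 and to its oxygen. As drawn, from left to right, this step is an electrocyclic ring opening of a cyclobutenone to a vinylketene.

The saddle point and the minima on both sides were optimised at B3LYP-D3(BJ)/def2-SVP in gas phase. Three further levels are single points on those geometries: B3LYP/def2-SVP, B3LYP-D3(BJ)/def2-TZVP and M06-2X/def2-TZVP. That leaves two questions open. How high is the barrier at each level? And how far does each single point stand from the geometry's own level?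

One convention for all that comes: unless something else is named, an energy here is an electronic energy at B3LYP-D3(BJ)/def2-SVP in the gas phase, and a barrier is counted from the minimum at the reactant end of the path. The starting number is a barrier of 27.3 kcal/mol in electronic energy above the minimum at the reactant end of the path at B3LYP-D3(BJ)/def2-SVP in the gas phase. The first single point keeps the basis set and removes the dispersion term, and the calculation arrives at a barrier of 28.2 kcal/mol in electronic energy above the minimum at the reactant end of the path at B3LYP/def2-SVP//B3LYP-D3(BJ)/def2-SVP in the gas phase. With the dispersion term back and the basis set changed, the saddle point stands at a barrier of 25.3 kcal/mol in electronic energy above the minimum at the reactant end of the path at B3LYP-D3(BJ)/def2-TZVP//B3LYP-D3(BJ)/def2-SVP in the gas phase. Changing the functional as well, on that basis set, yields a barrier of 30.5 kcal/mol in electronic energy above the minimum at the reactant end of the path at M06-2X/def2-TZVP//B3LYP-D3(BJ)/def2-SVP in the gas phase.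

What about the two ends of the path, `CC[C@@H]1C(=O)C(OC)=C1OC` and `CC/C=C(\OC)C(=C=O)OC`? Between them the calculation has a reaction energy of 18.3 kcal/mol in electronic energy between the minima at the two ends of the path at B3LYP-D3(BJ)/def2-SVP in the gas phase. The single point that removes the dispersion term comes to a reaction energy of 18.7 kcal/mol in electronic energy between the minima at the two ends of the path at B3LYP/def2-SVP//B3LYP-D3(BJ)/def2-SVP in the gas phase. The changed basis set yields a reaction energy of 15.8 kcal/mol in electronic energy between the minima at the two ends of the path at B3LYP-D3(BJ)/def2-TZVP//B3LYP-D3(BJ)/def2-SVP in the gas phase. The changed functional on that basis set yields a reaction energy of 18.4 kcal/mol in electronic energy between the minima at the two ends of the path at M06-2X/def2-TZVP//B3LYP-D3(BJ)/def2-SVP in the gas phase.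

Now the shifts of the barrier, in the same order. The dispersion term comes up first: at B3LYP-D3(BJ)/def2-SVP, in electronic energy, the D3(BJ) dispersion term moves the barrier, counted from the minimum at the reactant end of the path, by 0.9 kcal/mol, which counts as about the same. Next comes the basis set: in electronic energy in the gas phase, the change from B3LYP-D3(BJ)/def2-SVP to B3LYP-D3(BJ)/def2-TZVP//B3LYP-D3(BJ)/def2-SVP lowers the barrier, counted from the minimum at the reactant end of the path, by 2.0 kcal/mol. Finally, in electronic energy in the gas phase, the change from B3LYP-D3(BJ)/def2-SVP to M06-2X/def2-TZVP//B3LYP-D3(BJ)/def2-SVP raises the barrier, counted from the minimum at the reactant end of the path, by 3.2 kcal/mol.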